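We begin at the reactant end of the path, with two molecules on the board and each bond where the left side of this arrow draws it: `C[C:8](C)=[S+:4][O-:6].C[C:3]#[C:7]c1ccc(Cl)cc1>>C[C:8]1(C)[S:4][O:6][C:7](c2ccc(Cl)cc2)=[C:3]1C`. As drawn, from left to right, this step is a 1,3-dipolar cycloaddition of a sulfine (a thiocarbonyl oxide) to an alkyne.

Let us read the left side slowly. C8 carries two methyl groups and a double bond to S4. S4 carries O6, and the formal charges sit on these two atoms: plus on S4, minus on O6. In the other molecule, C3 and C7 share a triple bond; C3 bears a methyl group, and C7 bears the para-chlorophenyl ring.

Now the right side. C8 keeps its two methyl groups and now holds C3. O6 now holds C7. If we follow the atoms round, we come back to where we began: C8, S4, O6, C7, C3, a ring of five atoms with the para-chlorophenyl ring on C7 and a methyl group on C3. So two bonds form, C8-C3 and O6-C7. C8-S4 drops to a single bond, and C3-C7 drops to a double bond, the one double bond left in the ring. The formal charges are gone from the right side.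

We want numbers now, and we want to know what they count. For everything along the path, unless something else is named, an energy here is an electronic energy at B3LYP-D3(BJ)/def2-SVP in the gas phase, and a barrier is counted from the complex of the two partners; the bond orders are of Wiberg's kind, in the IAO basis.

We mark the two pairs of atoms that must meet, C8 with C3 and O6 with C7, and we walk along the path from the left of the board. 24% into the stretch of the path in which the bonds change, the electronic energy at B3LYP-D3(BJ)/def2-SVP in the gas phase stands at 23.4 kcal/mol above the complex of the two partners; C8-C3 is 2.40 Å long (bond order 0.19), O6-C7 is 2.35 Å long (0.15).

Where does the transition state lie? The transition state lies at 38% of the stretch of the path in which the bonds change. Judged by how far the bond changes have come, the transition state is early.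

How high is that saddle point? The calculation gives a 25.4 kcal/mol barrier in electronic energy above the complex of the two partners at B3LYP-D3(BJ)/def2-SVP in the gas phase. Right beside it stands a 32.5 kcal/mol barrier in electronic energy above the complex of the two partners at ωB97M-V/def2-TZVP//B3LYP-D3(BJ)/def2-SVP in the gas phase. The path runs in one stage.

We return to C8-C3 and O6-C7 on the product side of the saddle point. 75% into the stretch of the path in which the bonds change, the electronic energy at B3LYP-D3(BJ)/def2-SVP in the gas phase stands at 0.8 kcal/mol above the complex of the two partners; C8-C3 is 1.74 Å long (bond order 0.86), O6-C7 is 1.81 Å long (0.73). At 75% of that stretch the path is not yet at its end: the energy there lies 45.5 kcal/mol above the minimum at the product end of the path. The step comes out with a -44.7 kcal/mol reaction energy in electronic energy between the minima at the two ends of the path at B3LYP-D3(BJ)/def2-SVP in the gas phase. The def2-SVP basis is too small for the bonds of oxidised sulfur. With the geometries unchanged, a better level, ωB97M-V/def2-TZVP, gives this step a reaction energy of -38.6 kcal/mol.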